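We begin at the reactant end of the path, before any bond has started to change. The reaction as drawn is `COC(OC)[C@:3]12[CH:6]=[CH:5][C@H:2]([CH:4]=[CH:9]1)[CH2:1][CH2:8]2>>COC(OC)[c:3]1[cH:6][cH:5][cH:2][cH:4][cH:9]1.[CH2:1]=[CH2:8]`. As drawn, from left to right, this step is a retro-Diels-Alder loss of an alkene from a bicyclooctadiene to an arene. The reactant is `COC(OC)[C@]12C=C[C@H](C=C1)CC2`, and the two products are `COC(OC)c1ccccc1` and `C=C`.

In the reactant, two bridgehead carbons, C3 and C2, are joined by three bridges of two carbons each. One bridge runs through C6 and C5, with C6-C5 drawn as a double bond. A second runs through C9 and C4, with C4-C9 drawn as a double bond. The third runs through C8 and C1, with C1-C8 drawn as a single bond between two methylene carbons. Any two of the bridges, with the two bridgeheads, make up a six-membered ring, so the skeleton holds three such rings.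

Two bonds break: C3-C8 and C2-C1. Both belong to the saturated bridge, and each ties one methylene carbon to one bridgehead. No new bond joins atoms that were apart in the reactant. Everything else is a change of order among bonds already present. C1-C8 rises to a double bond, and that bridge leaves as ethene. In the ring that stays, C3-C6, C3-C9, C5-C2 and C2-C4 gain double-bond character, while C6-C5 and C4-C9 give up their drawn double bonds and become ring bonds of the arene. The six atoms C3, C6, C5, C2, C4 and C9 make up the benzene ring of the product.

The reacting atoms bear a single substituent. C3 carries the dimethoxymethyl group, whose central carbon holds two methoxy groups and one hydrogen. C2 carries a hydrogen in its place. The two breaking bonds therefore end, on the ring side, at different atoms as drawn: C3-C8 at the substituted bridgehead, C2-C1 at the bridgehead with hydrogen. C6 and C9, next to C3, each carry one hydrogen, as do C5 and C4, next to C2. C8 and C1 carry two hydrogens each. The oxygens stand one carbon removed from C3, and none of the bonds to them is among those that change. The dimethoxymethyl group stays on C3 through the step and reappears on the benzene ring.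

Counted from the minimum at the reactant end of the path, the energies are electronic, at B3LYP-D3(BJ)/def2-SVP in the gas phase; how far a bond has come is measured by the share made of its change in Wiberg bond order from end to end of the path. The step has a barrier of 28.1 kcal/mol and a reaction energy of -8.7 kcal/mol. The saddle point has C3-C8 at 2.11 Å (bond order 0.47) and C2-C1 at 2.09 Å (bond order 0.49). There the two breaking bonds have come 50% of their way on the mean; in its class, 43 steps computed alike, the median is 50% and eight of ten lie between 49% and 50%: this step lies at the upper edge of that span, within a point of its end. Up to a reaction energy of -10.3 kcal/mol, their median, these steps make up the more downhill half, with saddle points at a median of 49%; the other half at 50%: within a point of each other: in this class the two halves do not part; this step is of the less downhill half. Beside two other classes computed alike, from the most downhill on, each with its median reaction energy and the median of how far the bonds have come at its saddle points: 45 steps of the kind an addition of a singlet carbene to an alkyne (a cyclopropene forms): -66.8 kcal/mol, 26%; this step's own class, 43 steps: -10.3 kcal/mol, 50%; 408 steps of the kind a cheletropic loss of sulfur dioxide from a 3-sulfolene to a diene: +1.1 kcal/mol, 54%. A next step of this step's class has one point to allow for around the class's median: eight of ten or more of its steps keep within that. At the more reliable ωB97M-V/def2-TZVP the median reaction energy for the cheletropic loss of sulfur dioxide from a 3-sulfolene to a diene would be about +14 kcal/mol in place of +1.1 kcal/mol.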